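Start at the reacting end of `C=CC(C)(N)[C:1](N)=[O:2].[H][H]>>C=CC(C)(N)[CH:1](N)[OH:2]`: C1 carries an amino group, a double bond to O2 and a neighbouring carbon that bears a methyl group, another amino group and a vinyl group. The steps of one class all share one pattern of changing bonds between the same elements; in this step a carbon-hydrogen bond forms, a hydrogen-oxygen bond forms, a hydrogen-hydrogen bond breaks and a carbon-oxygen double bond becomes a single bond; the members are steps that start from two molecules, taken from a public data set and computed anew. Membership goes by the changing bonds and by which of them share an atom, not by what else the molecules bear; the largest member has 9 non-hydrogen atoms.

One molecule is a primary amide, C1 its carbonyl carbon and O2 its carbonyl oxygen. O2 carries nothing beyond C1 as drawn. The other molecule is dihydrogen, Ha and Hb joined by a single bond and bearing nothing else. Ha-Hb breaks in this step, and each hydrogen ends up on a different atom of the carbonyl group. C1-Hb forms at the carbon, O2-Ha forms at the oxygen, and C1-O2 drops to a single bond. At the saddle point the reacting atoms C1, O2, Ha and Hb form a ring of four atoms. The product is a hemiaminal: C1 now bears Hb beside its nitrogen, its carbon neighbour and O2, and O2 is a hydroxyl oxygen bearing Ha. With four different groups on it, C1 is a new stereocentre, and the drawing leaves its configuration open.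

In this class two molecules meet at the saddle point; level, geometries and harmonic frequencies: B3LYP-D3(BJ)/def2-SVP; ideal gases, 298.15 K, 1 atm each; barriers count from the separated molecules. To reach a free energy of activation the electronic barrier is corrected for zero-point energy, for thermal enthalpy and, through minus the temperature times its change, for entropy. +8.8 kcal/mol: that is the correction of this step, whose barrier is 67.3 kcal/mol in electronic energy and 76.1 kcal/mol in free energy. By itself the entropy term is +9.2 kcal/mol: two molecules that moved freely are one unit at the saddle point, and that motion is now vibration. Over 44 counted steps of the class: a median correction of +8.9 kcal/mol, +8.0 kcal/mol to +10.2 kcal/mol for four in five; this step's correction lies inside that range. Adding 8.9 kcal/mol to the electronic barrier of each of these steps gave the one in free energy to within 1.3 kcal/mol in at least four cases in five: the margin to keep. The rule's answer for this step is 76.2 kcal/mol, the calculated barrier 76.1 kcal/mol; they part by 0.1 kcal/mol: inside the margin.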